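Before any number is trusted, what do the drawn structures say? The reactant `[H]/[N:9]=[C:3](\C)[O:5][CH2:6][CH:2]=[O:4]` is an open chain. C3 carries a methyl group, the imine nitrogen N9 with its hydrogen, and the oxygen O5. O5 is bonded to the methylene carbon C6, and C6 sits next to the aldehyde carbon C2 with its oxygen O4. The product `C[C:3]([NH:9][C@H:2]1[O:4][CH2:6]1)=[O:5]` is an acetamide whose nitrogen stands on a three-membered ring made of C2, O4 and C6.

Which bonds have to change to get there? N9-C2 forms and C6-O4 forms, while O5-C6 breaks. C2-O4 drops to a single bond, C3-O5 rises to a double bond, and C3-N9 drops to a single bond. At the saddle point the reacting atoms form a ring of six atoms.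

The saddle point and the minima on both sides of it were optimised at B3LYP-D3(BJ)/def2-SVP in the gas phase; every other level enters as a single point on those structures. A sceptic then has to ask three things. How high is the barrier? By how much does that number differ when another level is named? What is the share of the dispersion term?

The convention comes ahead of any energy: what follows is electronic energy at B3LYP-D3(BJ)/def2-SVP in the gas phase wherever nothing else is named, with each barrier counted from the minimum at the reactant end of the path.

What does the dispersion term do? In the calculation, at B3LYP-D3(BJ)/def2-SVP, in electronic energy, the D3(BJ) dispersion term moves the barrier, counted from the minimum at the reactant end of the path, by 0.4 kcal/mol, which counts as about the same.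

What does the next level do to the number? Here, set against B3LYP-D3(BJ)/def2-SVP, M06-2X/def2-TZVP//B3LYP-D3(BJ)/def2-SVP raises the barrier, counted from the minimum at the reactant end of the path, by 5.4 kcal/mol, both in electronic energy in the gas phase.

And the remaining level? For it, set against B3LYP-D3(BJ)/def2-SVP, ωB97M-V/def2-TZVP//B3LYP-D3(BJ)/def2-SVP raises the barrier, counted from the minimum at the reactant end of the path, by 1.9 kcal/mol, both in electronic energy in the gas phase.

Now the barriers themselves, in the same order of levels. As computed, the barrier in electronic energy above the minimum at the reactant end of the path in the gas phase, always with the saddle point and the minima on both sides as optimised at B3LYP-D3(BJ)/def2-SVP, comes to 41.8 kcal/mol at B3LYP-D3(BJ)/def2-SVP, 42.2 kcal/mol at B3LYP/def2-SVP, 47.2 kcal/mol at M06-2X/def2-TZVP and 43.7 kcal/mol at ωB97M-V/def2-TZVP.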